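The question is which bonds change in the step `Br[C@@H:9]1[CH:2]=[CH:3][O:5]1>>Br/[CH:9]=[CH:2]\[CH:3]=[O:5]`, what its transition state looks like, and how high its barrier is.

The reactant is drawn as a four-membered ring of one oxygen and three carbons. C9 carries the bromine and one hydrogen and is bonded to O5 and C2. C3 carries one hydrogen, is bonded to O5, and shares the ring's double bond with C2. The bromine therefore sits directly on a reacting atom, at one end of the bond that has to go.

As drawn, from left to right, this step is a four-electron ring opening of a 2H-oxete.

One bond breaks: O5-C9. In the same step, O5-C3 rises to a double bond, C2-C9 rises to a double bond, and C3-C2 drops to a single bond. The drawn product is an open chain with the bromine on C9 and an aldehyde group at C3.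

The bond orders are of Wiberg's kind, in the IAO basis and the charges are IAO charges, at B3LYP-D3(BJ)/def2-SVP. Four things are open. How long does O5-C9 become at the transition state? How far has each of the four bonds moved there? What happens to the charges at the two ends of the breaking bond? Where between reactant and product does the transition state lie?

The calculation starts from an O5-C9 distance of 1.46 Å at the reactant end of the path and reaches an O5-C9 distance of 2.05 Å at the transition state. The breaking bond appears as O5-C9 with a bond order of 0.49; O5-C9 stands at 51% of its change in bond order. Around the ring stand O5-C3 with a bond order of 1.43, C2-C9 with a bond order of 1.31 and C3-C2 with a bond order of 1.44.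

At the oxygen end, the computed charges are O5 with a charge of -0.36 e at the reactant end of the path and O5 with a charge of -0.41 e at the transition state. The carbon end bearing the bromine has C9 with a charge of 0.07 e at the reactant end of the path and C9 with a charge of 0.02 e at the transition state.

As for the position on the path, this is a central transition state, and the path has a single stage.

That leaves the energies: how high is the climb, and where does the step end? Energies are given in electronic energy at ωB97M-V/def2-TZVP//B3LYP-D3(BJ)/def2-SVP in the gas phase, unless something else is named, and a barrier is counted from the reactant at its lowest located minimum. For the climb, the calculation gives a barrier in electronic energy above the reactant at its lowest located minimum at ωB97M-V/def2-TZVP//B3LYP-D3(BJ)/def2-SVP in the gas phase that comes to 35.2 kcal/mol. The step closes with a reaction energy in electronic energy between the separate, relaxed molecules of the two sides at ωB97M-V/def2-TZVP//B3LYP-D3(BJ)/def2-SVP in the gas phase that comes to -23.9 kcal/mol.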